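What could the forecaster see, and what not? It had the two reactants, `O=[C:4]1CN[CH2:7]1` and `C=[C:6]=[O:9]`, the product `C=[C:6]1[O:9][C:4](=O)CN[CH2:7]1`, and the list of bonds that change. It had no geometry of the saddle point and no energy. The drawn structures say this: C7-C6 forms, C4-O9 forms, and C7-C4 breaks. A ring of four atoms in the reactant is replaced by a ring of six atoms in the product. The reacting atoms C4, C7, C6 and O9 form a ring of four atoms at the transition state.

What has to be known for a barrier? The forecaster reasoned that a four-centre arrangement should be costly. It thought that the central carbon of the second reactant would take up an electron pair readily, and that the polarised oxygen beside it would ease the arrangement. The forecaster argued that the ring ketone carbon would invite attack by O9 and that the small ring would give up its bond willingly. Against this, the forecaster judged that C7 would move with its electron pair only reluctantly, and that C6 would have to accept that pair while the oxygen was only partly bonded. From this it expected a height that is demanding yet attainable.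

What has to be known for the geometry? The forecaster reasoned that release of energy from the small ring should place the saddle point in the middle between the two sides. It expected the breaking bond to be stretched but still present, and it expected the new carbon-carbon bond to be the longer of the two.

Now the calculation, geometry before energy. Where do the three distances stand? The saddle point has C7-C6 at 2.04 Å and C4-O9 at 2.11 Å and C7-C4 at 2.07 Å at the transition state. How much bonding do these distances carry? A definition is needed: charges are IAO charges and bond orders are Wiberg bond orders in the IAO basis, at B3LYP-D3(BJ)/def2-SVP on the data set's geometries. The calculation gives C7-C6 with a bond order of 0.40 at the transition state, C4-O9 with a bond order of 0.21 and C7-C4 with a bond order of 0.35. On how far each has come: C7-C4 has made 63% of its change in bond order, and C7-C6 has made 40% of its change in bond order. For the carbon-oxygen bond, C4-O9 has made 20% of its change in bond order. Over all three, on average the three forming and breaking bonds stand at 41% of their change in bond order. How evenly do they share the change? The calculation gives a synchronicity of 0.72 at the transition state.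

How high is the saddle point? A convention comes before any answer: energies are given in electronic energy at B3LYP-D3/TZVP in the gas phase, unless something else is named, and a barrier is counted from the separate reactants, each as the data set optimised it on its own. The energies are the RGD1 data set's own, at B3LYP-D3/TZVP; the set assigned the saddle point to this reaction with a trained classifier and reports no path followed from it at a DFT level; bond orders and charges are ours, at B3LYP-D3(BJ)/def2-SVP on the data set's geometries. The calculation gives a barrier of 53.4 kcal/mol in electronic energy at B3LYP-D3/TZVP in the gas phase (above the separate reactants, each as the data set optimised it on its own). What does the product side return? The calculation gives a reaction energy of -36.7 kcal/mol in electronic energy at B3LYP-D3/TZVP in the gas phase (between the molecules of the two sides, each as the data set optimised it on its own). For the back reaction it gives a reverse barrier of 90.1 kcal/mol in electronic energy at B3LYP-D3/TZVP in the gas phase (above the product as the data set optimised it on its own).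

Then the guesses, one at a time. On the height: the blind forecast of 35.0 kcal/mol for the barrier in electronic energy at B3LYP-D3/TZVP in the gas phase (above the separate reactants, each as the data set optimised it on its own) came out 18.4 kcal/mol too low. On the new carbon-carbon bond: the blind forecast of 2.30 Å for C7-C6 at the transition state came out 0.26 Å too long. On the breaking ring bond: the forecast of 2.05 Å for C7-C4 came out 0.02 Å too short, which counts as a hit. On the place of the saddle point between the two sides: the blind forecast that the transition state would be central holds: the transition state is central.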